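Let us put the two reactants side by side on the board: `C/[C:2]([C:7](=O)[C:9](N)=O)=[CH:5]\N` for the amino member and `C/[C:2]([C:7](=O)[C:9](N)=O)=[CH:5]\O` for the hydroxy member. In each, C2 carries a methyl group and the ketone carbon C7, and C2 is double-bonded to C5. C7 in turn is bonded to C9, the carbon of the primary amide. The one group that differs sits directly on C5: an amino group in one case, a hydroxy group in the other. The products are `C[C@@:2]1([C:9](N)=O)[C:7](=O)[C@H:5]1N` and `C[C@:2]1([C:9](N)=O)[C:7](=O)[C@@H:5]1O`, each a three-membered ring of C2, C7 and C5 with the amide now on C2.

What must change is plain from the drawings. C7-C5 forms, C9-C2 forms, C7-C9 breaks, and the four reacting atoms make a ring of four at the saddle point. The varied group stands on an atom that gains a bond. What does the swap do to the barrier? Which bonds have come how far at each saddle point? What charge sits on C5 and on its neighbour C2?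

We need a convention for what comes next: energies are given in electronic energy at B3LYP-D3/TZVP in the gas phase, unless something else is named, and a barrier is counted from the reactant as the data set optimised it on its own. The energies are the RGD1 data set's own, at B3LYP-D3/TZVP; the set assigned each saddle point to its reaction with a trained classifier and reports no path followed from any of them at a DFT level; bond orders and charges are ours, at B3LYP-D3(BJ)/def2-SVP on the data set's geometries. For the barrier, the calculation gives that going from the amino member to the hydroxy member lowers the barrier in electronic energy at B3LYP-D3/TZVP in the gas phase (above the reactant as the data set optimised it on its own) by 5.5 kcal/mol, from 96.5 kcal/mol to 91.0 kcal/mol.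

Now the saddle points, where by bond order is meant the Wiberg bond order in the IAO basis, by charge the IAO charge, at B3LYP-D3(BJ)/def2-SVP on the data set's geometries. The group stands on C5. The bond to ask about is C7-C5, set against the other new bond: at the transition state of the amino member, C9-C2 is less advanced than C7-C5, and at the transition state of the hydroxy member, C7-C5 is further along than C9-C2. Then the amide carbon, which trades one partner for another: C7-C9 is further along than C9-C2 at the transition state of the amino member, and at the transition state of the hydroxy member, C9-C2 is less advanced than C7-C9. On position, the calculation finds that the transition state is central in both members.

What of the charges? On the substituted carbon itself, the charge on C5 at the transition state of the amino member, -0.03 e, is more negative than that at the transition state of the hydroxy member, 0.04 e. Next door, the charge on C2 at the transition state of the hydroxy member, -0.01 e, is more positive than that at the transition state of the amino member, -0.04 e. For the remaining descriptors, the two members are about the same in the mean share of their change in bond order that the three forming and breaking bonds have made, the charge on C7, the charge on C9 and the synchronicity, all at the transition state.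

That leaves the product side of the step, where the calculation gives that the reaction energy in electronic energy at B3LYP-D3/TZVP in the gas phase (between the molecules of the two sides, each as the data set optimised it on its own) for the amino member, 39.4 kcal/mol, is higher than that for the hydroxy member, 36.6 kcal/mol.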